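Which bonds have to be made and broken in `[cH:7]1[cH:3][n:1][n:2][cH:11][n:5]1.CC[C:8](C)=[CH2:4]>>CC[C@@:8]1(C)[C@H:11]2[N:2]=[N:1][C@H:3]([CH:7]=[N:5]2)[CH2:4]1`? Read off the drawn structures, C3-C4 and C11-C8 are the new bonds, and no bond breaks outright. C4-C8 drops to a single bond. C3-N1, N2-C11, C7-C3 and C11-N5 each drop to a single bond. N1-N2 rises to a double bond, and C7-N5 rises to a double bond. In the product, C3 and C11 are linked by the two-carbon bridge of C4 and C8, and C8 carries the methyl and ethyl groups.

As drawn, from left to right, this step is a Diels-Alder reaction of an azine with an alkene.

The saddle point and the minima on both sides were optimised at B3LYP-D3(BJ)/def2-SVP, in the gas phase, and each further level is a single point on those geometries. A sceptic has two things to ask. How high is the saddle point at the level of the geometries? And what number does each further level give for that same saddle point? Barriers are counted from the separated molecules; unless something else is named they are given in electronic energy, in the gas phase, at B3LYP-D3(BJ)/def2-SVP. The calculation arrives at a barrier in electronic energy above the separated molecules at B3LYP-D3(BJ)/def2-SVP in the gas phase that comes to 16.9 kcal/mol. For the two sides of the step there is a reaction energy in electronic energy between the separate, relaxed molecules of the two sides at B3LYP-D3(BJ)/def2-SVP in the gas phase that comes to -13.4 kcal/mol.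

The basis set comes under scrutiny next: what does B3LYP-D3(BJ)/def2-TZVP make of these geometries? The single point delivers a barrier in electronic energy above the separated molecules at B3LYP-D3(BJ)/def2-TZVP//B3LYP-D3(BJ)/def2-SVP in the gas phase that comes to 21.0 kcal/mol. Beside it stands a reaction energy in electronic energy between the separate, relaxed molecules of the two sides at B3LYP-D3(BJ)/def2-TZVP//B3LYP-D3(BJ)/def2-SVP in the gas phase that comes to -7.6 kcal/mol. Going from B3LYP-D3(BJ)/def2-SVP to B3LYP-D3(BJ)/def2-TZVP//B3LYP-D3(BJ)/def2-SVP, in electronic energy in the gas phase, raises the barrier, counted from the separated molecules, by 4.1 kcal/mol.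

A different functional has to be heard as well. Here the calculation yields a barrier in electronic energy above the separated molecules at M06-2X/6-311+G(d,p)//B3LYP-D3(BJ)/def2-SVP in the gas phase that comes to 17.8 kcal/mol. The two sides are separated by a reaction energy in electronic energy between the separate, relaxed molecules of the two sides at M06-2X/6-311+G(d,p)//B3LYP-D3(BJ)/def2-SVP in the gas phase that comes to -17.6 kcal/mol. Going from B3LYP-D3(BJ)/def2-SVP to M06-2X/6-311+G(d,p)//B3LYP-D3(BJ)/def2-SVP, in electronic energy in the gas phase, moves the barrier, counted from the separated molecules, by 0.9 kcal/mol, which counts as about the same.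

What happens when that functional is paired with another basis set, at M06-2X/def2-TZVP? The saddle point now carries a barrier in electronic energy above the separated molecules at M06-2X/def2-TZVP//B3LYP-D3(BJ)/def2-SVP in the gas phase that comes to 20.6 kcal/mol. For the whole step, the single points supply a reaction energy in electronic energy between the separate, relaxed molecules of the two sides at M06-2X/def2-TZVP//B3LYP-D3(BJ)/def2-SVP in the gas phase that comes to -14.3 kcal/mol. Going from B3LYP-D3(BJ)/def2-SVP to M06-2X/def2-TZVP//B3LYP-D3(BJ)/def2-SVP, in electronic energy in the gas phase, raises the barrier, counted from the separated molecules, by 3.7 kcal/mol.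

Two functionals remain, each with the basis set of the geometries. The first of them is called now. Its single points supply a barrier in electronic energy above the separated molecules at PBE0-D3(BJ)/def2-SVP//B3LYP-D3(BJ)/def2-SVP in the gas phase that comes to 13.4 kcal/mol. Set against it is a reaction energy in electronic energy between the separate, relaxed molecules of the two sides at PBE0-D3(BJ)/def2-SVP//B3LYP-D3(BJ)/def2-SVP in the gas phase that comes to -22.8 kcal/mol. Going from B3LYP-D3(BJ)/def2-SVP to PBE0-D3(BJ)/def2-SVP//B3LYP-D3(BJ)/def2-SVP, in electronic energy in the gas phase, lowers the barrier, counted from the separated molecules, by 3.4 kcal/mol.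

One more witness is left to call. Its answer for the saddle point is a barrier in electronic energy above the separated molecules at ωB97X-D/def2-SVP//B3LYP-D3(BJ)/def2-SVP in the gas phase that comes to 19.4 kcal/mol. Its answer for the two sides is a reaction energy in electronic energy between the separate, relaxed molecules of the two sides at ωB97X-D/def2-SVP//B3LYP-D3(BJ)/def2-SVP in the gas phase that comes to -19.2 kcal/mol. Going from B3LYP-D3(BJ)/def2-SVP to ωB97X-D/def2-SVP//B3LYP-D3(BJ)/def2-SVP, in electronic energy in the gas phase, raises the barrier, counted from the separated molecules, by 2.6 kcal/mol.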